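`CC(C)[C:7](C)=[C:6]=O.CC(C)[CH:9]=[O:8]`

Two bonds have to be made, C7-C9 and C6-O8, and nothing has to be broken outright. In the same step C7-C6 drops to a single bond and C9-O8 drops to a single bond. The partners are `C[C:7](=[C:6]=O)C(C)C`, whose C7 carries a methyl group and an isopropyl group, and the aldehyde `CC(C)[CH:9]=[O:8]`, whose C9 carries an isopropyl group. The product, `CC(C)[C@H:9]1[O:8][C:6](=O)[C@@:7]1(C)C(C)C`, holds a ring of four atoms: C7, C6, O8 and C9. C6 keeps its carbonyl oxygen.

The saddle point and the minima on both sides were optimised at B3LYP-D3(BJ)/def2-SVP; every other level here is a single point on those geometries. A sceptic has to ask what a barrier is worth before quoting it, since a barrier belongs to a level. What happens to it when the level is exchanged and the geometries stay? How high does it stand at each level? And what of the reaction energy?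

Every comparison has to start from one convention: energies are given in electronic energy at B3LYP-D3(BJ)/def2-SVP in the gas phase, unless something else is named, and a barrier is counted from the separated molecules. Four single points stand to be checked, one at a time. What does replacing the geometry's own level with the first of them do to the barrier? Going from B3LYP-D3(BJ)/def2-SVP to M06-2X/def2-TZVP//B3LYP-D3(BJ)/def2-SVP, in electronic energy in the gas phase, raises the barrier, counted from the separated molecules, by 5.7 kcal/mol. Is that shift tied to one choice of level? Going from B3LYP-D3(BJ)/def2-SVP to ωB97X-D/6-311+G(d,p)//B3LYP-D3(BJ)/def2-SVP, in electronic energy in the gas phase, raises the barrier, counted from the separated molecules, by 5.2 kcal/mol. What of a level that keeps the basis set of the optimisation? Going from B3LYP-D3(BJ)/def2-SVP to ωB97X-D/def2-SVP//B3LYP-D3(BJ)/def2-SVP, in electronic energy in the gas phase, raises the barrier, counted from the separated molecules, by 3.3 kcal/mol. And the same method on the basis set of the first check? Going from B3LYP-D3(BJ)/def2-SVP to ωB97X-D/def2-TZVP//B3LYP-D3(BJ)/def2-SVP, in electronic energy in the gas phase, raises the barrier, counted from the separated molecules, by 5.7 kcal/mol.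

With the shifts known, the barriers themselves can be asked for. How high does the saddle point stand at each level? In the calculation, the barrier in electronic energy above the separated molecules in the gas phase, always with the saddle point and the minima on both sides as optimised at B3LYP-D3(BJ)/def2-SVP, comes to 22.9 kcal/mol at B3LYP-D3(BJ)/def2-SVP, 28.6 kcal/mol at M06-2X/def2-TZVP, 28.1 kcal/mol at ωB97X-D/6-311+G(d,p), 26.2 kcal/mol at ωB97X-D/def2-SVP and 28.6 kcal/mol at ωB97X-D/def2-TZVP.

One question is left: what does the passage from the separate molecules to the closed ring deliver? The geometry's own level gives a reaction energy in electronic energy between the separate, relaxed molecules of the two sides at B3LYP-D3(BJ)/def2-SVP in the gas phase that comes to -31.8 kcal/mol. Next comes a reaction energy in electronic energy between the separate, relaxed molecules of the two sides at M06-2X/def2-TZVP//B3LYP-D3(BJ)/def2-SVP in the gas phase that comes to -30.8 kcal/mol. Then stands a reaction energy in electronic energy between the separate, relaxed molecules of the two sides at ωB97X-D/6-311+G(d,p)//B3LYP-D3(BJ)/def2-SVP in the gas phase that comes to -33.3 kcal/mol. The calculation also holds a reaction energy in electronic energy between the separate, relaxed molecules of the two sides at ωB97X-D/def2-SVP//B3LYP-D3(BJ)/def2-SVP in the gas phase that comes to -38.2 kcal/mol. The last single point brings a reaction energy in electronic energy between the separate, relaxed molecules of the two sides at ωB97X-D/def2-TZVP//B3LYP-D3(BJ)/def2-SVP in the gas phase that comes to -32.4 kcal/mol.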